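`O=c1o[c:7](C(F)(F)F)[cH:10][cH:3][cH:9]1.CS[C:8]#[CH:2]`

What does the group on C7 do to the barrier of this ring-forming reaction, and which other quantity changes along with it?

Good question, and it pays to begin with the drawings. Here is the trifluoromethyl member: `O=c1o[c:7](C(F)(F)F)[cH:10][cH:3][cH:9]1.CS[C:8]#[CH:2]>>CS[C:8]1=[CH:2][C@@:7]2(C(F)(F)F)OC(=O)[C@@H:9]1[CH:3]=[CH:10]2`. Look at the atoms that will react. C7 is a ring carbon, bonded to the ring oxygen and to C10, and it carries the trifluoromethyl group. C9 stands at the other end of the four-carbon stretch C7, C10, C3, C9; it carries a hydrogen and is bonded to the carbonyl carbon. On the alkyne `[CH:2]#[C:8]SC`, C8 carries the sulfur with its methyl group, and C2 carries a hydrogen.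

What happens to these atoms is the same in all four members. Two bonds form, C9-C8 and C7-C2. C3-C10 rises to a double bond, while C9-C3 and C10-C7 each drop to a single bond. C8-C2, drawn triple in the alkyne, is drawn double in the product. The ring oxygen and the carbonyl carbon end up as a bridge between C7 and C9.

The group on C7 is what varies. Beside `O=c1[cH:9][cH:3][cH:10][c:7](C(F)(F)F)o1` stand `C[c:7]1[cH:10][cH:3][cH:9]c(=O)o1` with a methyl group, `O=c1[cH:9][cH:3][cH:10][c:7](-c2ccccc2)o1` with a phenyl group and `CO[c:7]1[cH:10][cH:3][cH:9]c(=O)[o:1]1` with a methoxy group. Each group stands directly on a reacting atom, and C9 keeps its hydrogen throughout. In three members the atom bonded to C7 is a carbon: it bears three fluorines in the trifluoromethyl member and three hydrogens in the methyl member, and it belongs to a second ring in the phenyl member. In the methoxy member that atom is an oxygen, and C7 then carries two oxygens.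

From these drawings a forecaster reasoned toward a ranking. The forecaster reasoned that the ring would be the electron-poor partner and the sulfur-bearing alkyne the electron-rich one. It argued that anything draining density from the ring should lower the barrier, and that anything feeding density in should raise it. The trifluoromethyl group should pull density out of C7 and should give the lowest barrier. The methyl group should be a weak donor with some added size at C7, which would place it in the middle. The phenyl group should be roughly neutral, but its conjugation with the ring would be lost as C7 pyramidalizes; the forecaster judged that it would come slightly above methyl. The methoxy group should feed density into the very position that would have to accept it from C2, so the forecaster expected the highest barrier of the four there.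

Now for the energies. Barriers are counted from the separated molecules; unless something else is named they are given in electronic energy, in the gas phase, at ωB97M-V/def2-TZVP//B3LYP-D3(BJ)/def2-SVP. The blind forecast that the barriers would rise in the order the trifluoromethyl member, the methyl member, the phenyl member and the methoxy member does not hold: in rising order of the barrier in electronic energy above the separated molecules at ωB97M-V/def2-TZVP//B3LYP-D3(BJ)/def2-SVP in the gas phase: the trifluoromethyl member, 21.9 kcal/mol, and the methoxy member, 22.0 kcal/mol, and the methyl member, 22.1 kcal/mol, about the same; the phenyl member, 23.5 kcal/mol. The four members span a range of 1.6 kcal/mol between the lowest and the highest value of the barrier in electronic energy above the separated molecules at ωB97M-V/def2-TZVP//B3LYP-D3(BJ)/def2-SVP in the gas phase in the series. The series also spans a range of 5.0 kcal/mol between the lowest and the highest value of the barrier in electronic energy above the separated molecules at B3LYP-D3(BJ)/def2-SVP in the gas phase in the series.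

Which other quantity changes from member to member? Take the reaction energy. In rising order of the reaction energy in electronic energy between the separate, relaxed molecules of the two sides at ωB97M-V/def2-TZVP//B3LYP-D3(BJ)/def2-SVP in the gas phase: the trifluoromethyl member, -44.8 kcal/mol; the methyl member, -40.2 kcal/mol; the methoxy member, -37.8 kcal/mol; the phenyl member, -36.6 kcal/mol.

Now turn to the transition state. A definition comes in here: by bond order is meant the Wiberg bond order in the IAO basis, at B3LYP-D3(BJ)/def2-SVP. The transition state is early in all four members. Start with both new bonds at once. On average the two forming bonds stand at 32% of their change in bond order at the transition state of the trifluoromethyl member, and on average the two forming bonds stand at 33% of their change in bond order at the transition state of the methyl member. On average the two forming bonds stand at 35% of their change in bond order at the transition state of the phenyl member, and on average the two forming bonds stand at 34% of their change in bond order at the transition state of the methoxy member.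

Now separate the two bonds, beginning at the carbon that carries a hydrogen in every member. At C9-C8, in rising order of the share of its change in bond order that C9-C8 has made at the transition state: the trifluoromethyl member, 13%; the methyl member, 27%, and the methoxy member, 30%, and the phenyl member, 31%, about the same. The other new bond stands at the carbon that bears the varied group. For C7-C2, in rising order of the share of its change in bond order that C7-C2 has made at the transition state: the methoxy member, 39%, and the methyl member, 39%, and the phenyl member, 39%, about the same; the trifluoromethyl member, 51%. The trifluoromethyl member deserves a separate look. At the transition state of the trifluoromethyl member, C7-C2 is further along than C9-C8.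

One quantity remains: how evenly do the two bonds change? The transition states carry a synchronicity of 0.41 at the transition state of the trifluoromethyl member and a synchronicity of 0.82 at the transition state of the methyl member. Beside them stand a synchronicity of 0.88 at the transition state of the phenyl member and a synchronicity of 0.87 at the transition state of the methoxy member.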